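Which bonds are made and broken in `C[CH2:3][C@H:1](CC=O)[N+:6](C)(C)[O-:5]>>C/[CH:3]=[CH:1]/CC=O.C[N:6](C)[OH:5]`, and what do the reacting atoms bear on each side? The step drawn here, read from left to right, is a Cope elimination. H3-O5 has to form, and H3-C3 and C1-N6 have to break. The reactant, `C[CH2:3][C@H:1](CC=O)[N+:6](C)(C)[O-:5]`, is an amine oxide on a chain of five carbons. N6 bears a formal positive charge and is bonded to two methyl groups, C1 and O5. O5 bears a formal negative charge and is bonded to N6 alone. C1 is a stereocentre and bears one hydrogen, N6, C3 and a methylene group that leads to the aldehyde group. C3 is a methylene carbon and bears a methyl group, H3 and one further hydrogen. H3 and O5 stand at the two ends of the atom sequence H3, C3, C1, N6, O5. In the product `C/[CH:3]=[CH:1]/CC=O`, C3-C1 rises to a double bond, drawn trans, and C3 and C1 each bear one hydrogen. In the second product, `C[N:6](C)[OH:5]`, O5 bears the former H3, and N6 is a neutral nitrogen bonded to O5 and two methyl groups. In the steps of this class one molecule passes through the saddle point; either barrier is a height above the reactant at its lowest located minimum; energies, harmonic frequencies and geometries are from B3LYP-D3(BJ)/def2-SVP, gas phase. The zero-point energy is the vibrational energy left at absolute zero; the saddle point's share less the starting point's is added to the electronic barrier. This step's correction, -5.1 kcal/mol, is the barrier with zero-point energy, 15.5 kcal/mol, less the electronic barrier, 20.6 kcal/mol. The median of the corrections over 86 counted steps of this class is -4.3 kcal/mol; between -4.8 kcal/mol and -3.6 kcal/mol lie four of five; the step told here lies under that range. Take 4.3 kcal/mol off a further step's electronic barrier to estimate its barrier with zero-point energy; of the class's counted steps at least four in five lay within the margin, 0.7 kcal/mol. What the median correction gives here, 16.3 kcal/mol, misses the computed 15.5 kcal/mol by 0.8 kcal/mol: outside the margin. B3LYP-D3(BJ)/def2-SVP puts this step's electronic barrier too low: on the same geometries ωB97M-V/def2-TZVP gives 29.4 kcal/mol.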